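`C[C:5](C)=[C:4](N)/[C:6](N)=[N:2]/N`

What happens to the atoms in this step, and how far is its barrier corrected?

Begin with the ring of atoms in which the bonds change: at the saddle point the reacting atoms C5, C4, C6 and N2 form a ring of four atoms. The reaction as drawn is `C[C:5](C)=[C:4](N)/[C:6](N)=[N:2]/N>>C[C:5]1(C)[N:2](N)[C:6](N)=[C:4]1N`. A class here gathers steps in which the same bonds change; in this step a carbon-nitrogen bond forms, a carbon-carbon single bond becomes a double bond, a carbon-carbon double bond becomes a single bond and a carbon-nitrogen double bond becomes a single bond; its fellow members are steps that start from one molecule, from a public data set, recomputed here. The class takes in which changing bonds share an atom and leaves out all else in a structure; in size the members go up to 9 non-hydrogen atoms.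

Now take the reactant atom by atom. It is one open-chain molecule. C5 carries two methyl groups and stands in a double bond to C4. C4 carries an amino group and a single bond to C6. C6 carries a second amino group and stands in a double bond to N2, and N2 carries a third amino group through a nitrogen-nitrogen single bond. C5 and N2 stand at the two ends of this chain of four atoms, and they are the atoms that join. C5-N2 forms. C4-C5 drops to a single bond, C6-C4 rises to a double bond, and C6-N2 drops to a single bond. The product is a four-membered ring of three carbons and one nitrogen. In it C5 bears two methyl groups and N2, N2 bears its amino group, and C4 and C6, joined by the ring's double bond, each bear an amino group.

In this class one molecule passes through the saddle point; its barriers here are measured from the minimum at the reactant end of the path, at B3LYP-D3(BJ)/def2-SVP, gas phase, on that level's own geometries and harmonic frequencies. The zero-point energy is the vibrational energy left at absolute zero; the saddle point's share less the starting point's is added to the electronic barrier. A correction of -2.5 kcal/mol leads from this step's barrier of 46.3 kcal/mol in electronic energy to 43.8 kcal/mol with zero-point energy. Over 212 counted steps of the class: a median correction of -1.3 kcal/mol, -2.0 kcal/mol to -0.8 kcal/mol for four in five; this step's correction lies under that range. To estimate a further step of this class, take 1.3 kcal/mol off its electronic barrier and expect to be within 0.7 kcal/mol, as for at least four in five counted steps. Checked on this step itself: 45.0 kcal/mol from the rule, 43.8 kcal/mol from the calculation, a distance of 1.2 kcal/mol, outside the margin.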